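`COC(=O)C[S@:3](=O)[O:4][CH2:7][C:5]#[CH:6]`

S3 of the sulfinate `COC(=O)C[S@:3](=O)[O:4][CH2:7][C:5]#[CH:6]` carries three groups: a doubly bonded oxygen, a methylene attached to a methyl ester, and O4, which links sulfur to the propargyl chain. In that chain, C7 is a methylene bonded to O4, C5 is the inner alkyne carbon, and C6 is the terminal alkyne carbon with one hydrogen. The product is `COC(=O)C[S@@:3](=O)([CH:6]=[C:5]=[CH2:7])=[O:4]`. As drawn, from left to right, this step is a [2,3] rearrangement of a propargyl sulfinate to an allenyl sulfone. The new bond C6-S3 forms between the terminal alkyne carbon and sulfur, and C7-O4 breaks. O4-S3 rises to a double bond, which gives the product two doubly bonded oxygens on S3. S3 has three neighbours in the reactant and four in the product. C5-C7 rises to a double bond. C6-C5, a triple bond in the reactant, is drawn as a double bond in the product. C5 is the central carbon of the allene, C6 carries the sulfonyl sulfur and one hydrogen, and C7 is a terminal methylene. At the saddle point the reacting atoms form a ring of five atoms. No structure was relaxed in a solvent model: each such model acts on the gas-phase geometries as they are; every barrier is taken from the reactant at its lowest located minimum; every barrier here is an electronic energy at B3LYP-D3(BJ)/def2-SVP. For this step the calculation gives a barrier of 37.2 kcal/mol in the gas phase and of 33.5 kcal/mol in a conductor-like polarizable continuum model of acetonitrile, and the shift is -3.7 kcal/mol. Across the 79 steps counted in this class, the shift of the barrier has -1.9 kcal/mol as its median and -3.1 kcal/mol to -1.3 kcal/mol as the span of eight in ten; this step, itself counted, lies below that span. As for a further step of this class, the barrier in the conductor-like model of acetonitrile is estimated as the one in the gas phase less 1.9 kcal/mol; that estimate has a margin of 1.2 kcal/mol, the span's greatest distance from the median; the margin is as wide as the shift scatters in the class and says nothing of a model's accuracy; with 1.2 kcal/mol of margin on 1.9 kcal/mol, eight cases of ten share the sign of the shift, while its size runs from -3.1 kcal/mol to -1.3 kcal/mol. Taking this step as the case, 37.2 kcal/mol less 1.9 kcal/mol is 35.3 kcal/mol; computed in the conductor-like model of acetonitrile, the barrier is 33.5 kcal/mol, a distance of 1.8 kcal/mol, outside the margin; had nothing been taken off, 3.7 kcal/mol would lie between the two. Oxidised sulfur needs a larger basis than def2-SVP. B3LYP-D3(BJ)/def2-SVP puts this step's gas-phase barrier too high: on the same geometries ωB97M-V/def2-TZVP gives 30.9 kcal/mol.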